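`CC(C)(C)[C@H:5]([CH:4]=[CH2:2])[N+:6](C)(C)[O-:7]>>CC(C)(C)/[CH:5]=[CH:4]\[CH2:2][O:7][N:6](C)C`

`CC(C)[C@@H:5]([CH:4]=[CH2:2])[N+:6](C)(C)[O-:7]>>CC(C)/[CH:5]=[CH:4]\[CH2:2][O:7][N:6](C)C`

As drawn, from left to right, either reaction is a [2,3]-Meisenheimer rearrangement of an allylic amine oxide.

What stays the same in both reactions is the reacting core. Each starting molecule is an overall neutral amine oxide, with a formal plus charge on N6 and a formal minus charge on O7. Besides O7, N6 carries two methyl groups and is bound to C5. C5 also carries a hydrogen and a vinyl group, in which C4 is double-bonded to the end methylene C2. The bond changes are the same for both members: C2-O7 forms and C5-N6 breaks, while C2-C4 drops to a single bond and C4-C5 rises to a double bond. The nitrogen-oxygen bond stays in place.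

The one group that is changed stands on C5, the carbon that parts from N6. The tert-butyl member has a tert-butyl group there, with three methyl groups on the carbon attached to C5. The isopropyl member has an isopropyl group there, with two methyl groups and a hydrogen on that carbon.

Each product is uncharged: a dimethylamino nitrogen, N6, is bound through O7 to the methylene C2. C2 is joined to the alkene carbon C4, and the group on C5 is drawn cis to C2.

The numbers compared are barriers at B3LYP-D3(BJ)/def2-SVP in the gas phase; both kinds of energy rest on the geometries computed at B3LYP-D3(BJ)/def2-SVP, and the harmonic frequencies are computed there too; the two barriers have the same kind of zero: the reactant at its lowest located minimum; two barriers that lie 1.0 kcal/mol or less apart count as too close to call; a free energy here means 298.15 K and an ideal gas at 1 atm for every molecule.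

The barriers in electronic energy are 16.2 kcal/mol for the tert-butyl member and 15.0 kcal/mol for the isopropyl member: the two lie 1.2 kcal/mol apart, and the isopropyl member has the lower barrier.

For the tert-butyl member the barrier in free energy is 14.3 kcal/mol, for the isopropyl member it is 13.7 kcal/mol, a gap of 0.6 kcal/mol: too close to call.

Going from electronic energy to free energy, the barrier of the tert-butyl member moves by -1.9 kcal/mol, that of the isopropyl member by -1.3 kcal/mol: the gap (the isopropyl member's barrier less the tert-butyl member's) goes from -1.2 kcal/mol to -0.6 kcal/mol and so moves by 0.6 kcal/mol.

For the 196 pairs counted in this class, which 103 reactions make up, 1.2 kcal/mol is the median size of a barrier's move and 0.6 kcal/mol that of a gap's; eight of ten gaps move by 1.0 kcal/mol or less; taken over the 110 pairs whose gap is called in electronic energy: the same order in free energy in 94, the other order in none, too close to call in 16; this pair is one of those counted.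

Should a further pair of this class come up, the estimate of the gap in free energy is the gap in electronic energy, to within 1.0 kcal/mol in eight cases of ten; the barriers themselves move at least twice as far: 1.2 kcal/mol in the median against 0.6 kcal/mol; these numbers leave aside how near the harmonic treatment comes to the truth.

This pair's gap moves by 0.6 kcal/mol, within the allowance of 1.0 kcal/mol; the order of the two is called in electronic energy and too close to call in free energy.

How often such an estimate holds was counted on some computed cases of the class; for further cases it may hold less often.

With the geometries unchanged, a better level, ωB97M-V/def2-TZVP, gives electronic barriers of 26.8 kcal/mol for the tert-butyl member and 25.3 kcal/mol for the isopropyl member.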